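The forecaster in this case was given the structures, the bonds that change, the level of theory, the medium and the question; it was given no number of the calculation. The reaction as drawn is `C=[C:4]=[NH:1].C=[C:9]([O:2]C)[CH3:7]>>C=[C:4]([NH2:1])[O:2]C.C=[C:9]=[CH2:7]`. Here partner A is `C=[C:9]([CH3:7])[O:2]C`, which bears O2, H7, C7 and C9, and partner B is `C=[C:4]=[NH:1]`, which bears N1 and C4.

Reading the drawing from left to right, O2 passes from C9 to C4, with its methyl group still attached, and H7 passes from C7 to N1. The bonds H7-N1 and O2-C4 form, and the bonds C7-H7 and C9-O2 break. C7-C9 rises to a double bond, and N1-C4 drops to a single bond. The reacting atoms form a ring of six atoms: N1, C4, O2, C9, C7 and H7.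

What could a reader of these structures make of the energy? The forecaster reasoned that the bond from O2 to C9 would be strong, since the oxygen lone pairs would donate into the double bond. It reasoned that breaking this bond to make a system of cumulated double bonds would cost a great deal. It judged that the gain at C4 and N1 would be real but that this cost would dominate. The forecaster concluded that the step would be markedly uphill and that the barrier would carry that cost. Because the step should be strongly uphill, the transition state should resemble the products. C9-O2 should be well on its way to breaking, and H7-N1 should be nearly formed.

The calculation can now speak to each of these points. Energies are given in electronic energy at ωB97M-V/def2-TZVP//B3LYP-D3(BJ)/def2-SVP in the gas phase, unless something else is named, and a barrier is counted from the complex of the two partners. For the step as a whole, the calculation arrives at a reaction energy in electronic energy between the minima at the two ends of the path at ωB97M-V/def2-TZVP//B3LYP-D3(BJ)/def2-SVP in the gas phase that comes to 9.7 kcal/mol. Next comes the climb. With the saddle point and the minima on both sides kept as optimised at B3LYP-D3(BJ)/def2-SVP, the barrier in electronic energy above the complex of the two partners in the gas phase comes to 67.3 kcal/mol at B3LYP-D3(BJ)/def2-SVP, 70.7 kcal/mol at M06-2X/def2-TZVP and 71.8 kcal/mol at ωB97M-V/def2-TZVP. The blind forecast of 55.0 kcal/mol for the barrier in electronic energy above the complex of the two partners at ωB97M-V/def2-TZVP//B3LYP-D3(BJ)/def2-SVP in the gas phase was 16.8 kcal/mol too low.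

The frontier orbitals offer one comparison: the gap from the HOMO of partner B to the LUMO of partner A at B3LYP-D3(BJ)/def2-SVP, 7.5 eV, is larger than the gap from the HOMO of partner A to the LUMO of partner B at B3LYP-D3(BJ)/def2-SVP, 5.9 eV.

Geometry comes next, beginning with the bond that joins O2 to C9. The path opens with a C9-O2 distance of 1.35 Å at the reactant end of the path and reaches a C9-O2 distance of 1.52 Å at the transition state. The forecast of 2.00 Å for C9-O2 was 0.48 Å too long. The migrating hydrogen stands between C7 and N1, with a C7-H7 distance of 1.48 Å and an H7-N1 distance of 1.25 Å. The forecast of 1.30 Å for H7-N1 was 0.05 Å too long, which counts as a hit. At the new bond to oxygen the saddle point shows an O2-C4 distance of 1.52 Å, and the path closes with an O2-C4 distance of 1.36 Å at the product end of the path.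

The charges are IAO charges and the bond orders are of Wiberg's kind, in the IAO basis, at B3LYP-D3(BJ)/def2-SVP. For the two bonds that form, the bond order of O2-C4 at the transition state, 0.76, is larger than that of H7-N1, 0.49. For the two bonds that break, the bond order of C9-O2 at the transition state, 0.75, is larger than that of C7-H7, 0.39. The remaining two bonds of the ring stand at C7-C9 with a bond order of 1.24 at the transition state and N1-C4 with a bond order of 1.37. Across the ring, partner A has given up 0.19 e of charge at the transition state, and partner B has taken up 0.19 e of charge at the transition state.

Bond by bond, H7-N1 has made 55% of its change in bond order at the transition state, and C7-H7 has made 60% of its change in bond order. In the same structure, O2-C4 has made 73% of its change in bond order, and C9-O2 has made 30% of its change in bond order. Along the path the bonds change in one stage, and the calculation gives a synchronicity of 0.85 at the transition state. On average the four forming and breaking bonds stand at 54% of their change in bond order at the transition state. On the position of the saddle point along the path, the blind forecast that the transition state would be late does not hold: this is a central transition state.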